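`C=CC[N+:3](=[CH2:5])[O-:8].C[C:7]#[CH:2]>>C=CC[N:3]1[CH2:5][CH:2]=[C:7](C)[O:8]1`

`C=CC[N+:3](=[CH2:5])[O-:8].OC[C:7]#[CH:2]>>C=CC[N:3]1[CH2:5][CH:2]=[C:7](CO)[O:8]1`

One class holds both reactions shown: taken from left to right as drawn, either one is a 1,3-dipolar cycloaddition of a nitrone to an alkyne.

Both left-hand sides hold the same nitrone, in which N3 carries an allyl group, a double bond to the methylene carbon C5 and the oxygen O8; N3 bears a positive formal charge and O8 a negative one. Beside it stands an alkyne with the triple bond C2-C7, and in the methyl member and the hydroxymethyl member alike C2 is the terminal carbon, with its hydrogen. Each right-hand side is one molecule, with a ring of five atoms that runs N3, C5, C2, C7, O8 and back to N3. Two bonds are new there in both reactions: C5-C2 forms and O8-C7 forms. C5-N3 drops to a single bond, and C2-C7 drops to a double bond. The formal charges on N3 and O8 are gone. The one group that is changed is a methyl group in the methyl member and a hydroxymethyl group in the hydroxymethyl member. On the left-hand side it is bonded to the alkyne carbon C7; on the right-hand side it is bonded to the same atom, now a ring carbon. On both sides it sits directly on an atom whose bonds change.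

A reaction energy is, for both members, the difference between the separate, relaxed molecules of the two sides, left-hand side subtracted from right-hand side; structures are not part of the comparison: reactants and products are the gas-phase ones in both media; which member has the lower, that is the more negative, reaction energy is said only for differences above 1.0 kcal/mol; the reaction energies compared are electronic ones, from the single level B3LYP-D3(BJ)/def2-SVP.

Taken in the gas phase, the reaction energy is -51.6 kcal/mol in the methyl member's case and -55.1 kcal/mol in the hydroxymethyl member's: a difference of 3.5 kcal/mol, and the hydroxymethyl member lies lower.

In a conductor-like polarizable continuum model of toluene the reaction energy of the methyl member is -48.6 kcal/mol and that of the hydroxymethyl member -51.9 kcal/mol: the hydroxymethyl member is lower in reaction energy by 3.3 kcal/mol.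

The hydroxymethyl member's reaction energy less the methyl member's equals the energy of an exchange on paper, in which the hydroxymethyl member's reaction runs forwards and the methyl member's backwards.

The methyl member's reaction energy shifts by +3.0 kcal/mol between the gas phase and the conductor-like model of toluene; the hydroxymethyl member's shifts by +3.2 kcal/mol; the difference reads -3.5 kcal/mol in the gas phase and -3.3 kcal/mol in the conductor-like model of toluene and so changes by 0.2 kcal/mol.

In this class, where 301 pairs of 307 reactions are counted, 0.2 kcal/mol is the median size of a difference's change, 2.9 kcal/mol that of a reaction energy's shift; in eight pairs out of ten the change is 0.5 kcal/mol or less; 193 pairs can be ranked in the gas phase, and in the conductor-like model of toluene the ranking is unchanged in 183, reversed in none and lost, as too close, in 10; this pair is part of that count.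

If a further pair from the class is to be judged, take the difference as it stands in the gas phase and use that value in the conductor-like model of toluene: eight pairs out of ten stay within 0.5 kcal/mol; of the 193 ranked pairs the ranking survives in 183; for a single reaction energy the median shift is 2.9 kcal/mol, two times the difference's 0.2 kcal/mol or more; the accuracy of the continuum model is not what these counts test.

Carried over unchanged, this pair's difference would be off by 0.2 kcal/mol, within the 0.5 kcal/mol allowed; and the hydroxymethyl member keeps the lower reaction energy from the gas phase to the conductor-like model of toluene.

How often such an estimate holds was counted on some computed cases of the class; for further cases it may hold less often.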